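`Cc1ccc([N:2]=[N+:6]=[N-:4])cc1.C/[CH:1]=[CH:7]\C=O`

The ring to keep in view has five atoms, N2, N6, N4, C7 and C1, and the bonds change inside it: `Cc1ccc([N:2]=[N+:6]=[N-:4])cc1.C/[CH:1]=[CH:7]\C=O>>Cc1ccc([N:2]2[N:6]=[N:4][C@@H:7](C=O)[C@H:1]2C)cc1`. The step drawn here, read from left to right, is a 1,3-dipolar cycloaddition of an azide to an alkene. Reading the drawing: the azide supplies N2, N6 and N4, and N2 carries the benzene ring with its methyl group. The alkene supplies C1, which carries a methyl group, and C7, which carries the aldehyde group. Two bonds form, N2-C1 and N4-C7. C1-C7 drops to a single bond, and N2-N6 drops to a single bond as well. The product has a five-membered ring in which N6 and N4 are joined by a double bond. At the transition state the carbonyl group on C7 is s-cis, with its oxygen on the same side of its bond to C7 as the double bond C1-C7.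

Open points for later me: how high does the saddle point stand over the two separated molecules? Is there one answer to that, or does the answer depend on which kind of energy I quote? And where does the step end up? Keep in mind that every barrier below belongs to one and the same saddle point. Unless the sentence names something else, read every energy as electronic energy at ωB97M-V/def2-TZVP on geometries from B3LYP-D3(BJ)/def2-SVP in the gas phase and every barrier as measured from the separated molecules.

Start at the bottom of the ladder: the calculation gives the saddle point a barrier of 16.2 kcal/mol above the separated molecules, in electronic energy at ωB97M-V/def2-TZVP//B3LYP-D3(BJ)/def2-SVP in the gas phase. Zero-point energy is the first rung, and with it the saddle point has a barrier of 17.2 kcal/mol above the separated molecules, in electronic energy with zero-point energy at ωB97M-V/def2-TZVP//B3LYP-D3(BJ)/def2-SVP in the gas phase. The enthalpy of activation is the enthalpy of the transition state minus that of the separated reactants, which puts zero-point and thermal energy on top of the electronic energy. Next rung: the saddle point has a barrier of 16.7 kcal/mol above the separated molecules, in enthalpy at ωB97M-V/def2-TZVP//B3LYP-D3(BJ)/def2-SVP in the gas phase. The barrier, counted from the separated molecules, moves by 0.5 kcal/mol when enthalpy takes the place of electronic energy at B3LYP-D3(BJ)/def2-SVP in the gas phase: the two values count as about the same. Free energy is the rung after that, and the computed figure is a barrier of 29.2 kcal/mol above the separated molecules, in free energy (harmonic, 1 atm) at ωB97M-V/def2-TZVP//B3LYP-D3(BJ)/def2-SVP in the gas phase. The barrier, counted from the separated molecules, rises by 13.0 kcal/mol when free energy (harmonic, 1 atm) takes the place of electronic energy at B3LYP-D3(BJ)/def2-SVP in the gas phase. Now the low modes: treated after Grimme, they give a barrier of 30.6 kcal/mol above the separated molecules, in free energy (low modes after Grimme, 1 atm) at ωB97M-V/def2-TZVP//B3LYP-D3(BJ)/def2-SVP in the gas phase. The last rung is the standard state. With the harmonic treatment, the change of standard state gives a barrier of 27.3 kcal/mol above the separated molecules, in free energy (harmonic, 1 M) at ωB97M-V/def2-TZVP//B3LYP-D3(BJ)/def2-SVP in the gas phase. With the low modes after Grimme, it gives a barrier of 28.7 kcal/mol above the separated molecules, in free energy (low modes after Grimme, 1 M) at ωB97M-V/def2-TZVP//B3LYP-D3(BJ)/def2-SVP in the gas phase.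

That leaves the question of where the step ends up. The step has a reaction energy that comes to -21.5 kcal/mol between the minima at the two ends of the path, in electronic energy at ωB97M-V/def2-TZVP//B3LYP-D3(BJ)/def2-SVP in the gas phase. It also has a reaction energy that comes to -14.9 kcal/mol between the minima at the two ends of the path, in electronic energy at B3LYP-D3(BJ)/def2-SVP in the gas phase.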